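The bonds to be made and broken are read from `[BH3-:9][NH3+:5].CCOC[CH:8]=[O:4]>>[BH2:9][NH2:5].CCOC[CH2:8][OH:4]`: H5-O4 and H9-C8 form, and H5-N5 and B9-H9 break. The first partner, `[BH3-:9][NH3+:5]`, is ammonia borane: boron and nitrogen are joined by a single bond, each carries three hydrogens, and the drawing places a formal negative charge on B9 and a formal positive charge on N5. H9 is one of the three hydrogens on boron, and H5 is one of the three on nitrogen. The second partner, `CCOC[CH:8]=[O:4]`, is an aldehyde: C8 carries one hydrogen, has a double bond to O4, and is joined to a methylene group that bears the ethoxy group. The ethyl group, the ether oxygen and that methylene group keep all their bonds as drawn. Tracing the two hydrogens leads to the product side. H9 leaves B9 and ends on C8, and H5 leaves N5 and ends on O4. Each hydrogen thus lands on one end of the carbon-oxygen double bond, and C8-O4 drops to a single bond. The aldehyde carbon becomes a methylene carbon bearing its original hydrogen and H9, and O4 becomes the oxygen of a hydroxyl group, so that `CCOC[CH2:8][OH:4]` is an alcohol, ethoxyethanol. The other product, `[BH2:9][NH2:5]`, is aminoborane: B9 and N5 remain joined, each bears two hydrogens, and the drawing shows neither atom with a formal charge. The two remaining hydrogens on boron and the two remaining on nitrogen stay on the atoms that carry them in the reactant. Only H9 and H5 pass between the partners, and both do so in the same step.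

Each number in a solvent rests on single points at the gas-phase geometries, in electronic energy at B3LYP-D3(BJ)/def2-SVP, and is set against the gas phase; the barrier is counted from the complex of the two partners; up to 0.5 kcal/mol counts as about the same. In the calculation, the exchange of H9 and H5 has a barrier of 9.1 kcal/mol in the gas phase. With the conductor-like model, acetonitrile raises the barrier by 2.2 kcal/mol; toluene raises it by 1.2 kcal/mol. With SMD, acetonitrile raises the barrier by 3.6 kcal/mol; toluene raises it by 1.8 kcal/mol. For acetonitrile SMD leaves the barrier 1.4 kcal/mol above the conductor-like model's, the larger of the two gaps between the models. The charges are IAO charges. As drawn, the named atoms are boron B9, nitrogen N5, the aldehyde carbon C8, the aldehyde oxygen O4, H9 on boron and H5 on nitrogen; H5-O4 and H9-C8 form, H5-N5 and B9-H9 break, and C8-O4 drops to a single bond. Signs aside, the named atoms bear about as much charge at the transition state as at the reactant end of the path. Take 100 steps computed alike whose named atoms bear about as much charge, signs aside, at the transition state: acetonitrile in the conductor-like model lowers the barrier in 51 of them, leaves it about the same in 33 and raises it in 16; this step is among the 16 with the higher barrier; in SMD acetonitrile raises this step's barrier.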